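Which bonds have to be made and broken in `C[Si](C)(C)C[C:2]1=[CH:1][C@H:9](C)[O:3]1>>C[Si](C)(C)C[C:2](/[CH:1]=[CH:9]/C)=[O:3]`, and how high is the barrier of this step?

The step drawn here, read from left to right, is a four-electron ring opening of a 2H-oxete.

Start from the reactant `C[C@H:9]1[CH:1]=[C:2](C[Si](C)(C)C)[O:3]1`. It is a four-membered ring of one oxygen and three carbons. Going round the ring, O3 is bonded to C2, C2 to C1 by a double bond, C1 to C9, and C9 back to O3. One bond has to break, O3-C9, and that is the bond that opens the ring. No bond forms between atoms that were apart in the reactant. The other three changes are changes of order among atoms already joined, all in the same step: O3-C2 rises to a double bond, C1-C9 rises to a double bond, and C2-C1 drops to a single bond.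

Now look at what the reacting atoms carry. C2 bears a methylene group, and that methylene bears a silicon atom with three methyl groups: a trimethylsilylmethyl group. C1 bears one hydrogen. C9 bears one hydrogen and one methyl group, and it is a stereocentre as drawn. The silicon and the carbons around it stand outside the bonds that change, and they are drawn alike on both sides of the arrow.

The product `C/[CH:9]=[CH:1]/[C:2](=[O:3])C[Si](C)(C)C` is an open chain with no ring. New in it are a ketone at C2, with O3 as the carbonyl oxygen, and a carbon-carbon double bond between C1 and C9, drawn with the methyl group on C9 trans to C2. C9 is no longer a stereocentre.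

Geometries from B3LYP-D3(BJ)/def2-SVP; on them electronic energies in the gas phase, barriers from the reactant at its lowest located minimum. At B3LYP-D3(BJ)/def2-SVP this step's barrier is 22.3 kcal/mol, at B3LYP-D3(BJ)/def2-TZVP 20.6 kcal/mol: a move by -1.7 kcal/mol. Among the 206 steps of its class computed alike the median move is -1.8 kcal/mol; between -2.4 kcal/mol and -1.3 kcal/mol lie eight of ten: this step lies inside that span. What to allow for on a next step of this class computed alike: 0.6 kcal/mol around the barrier at B3LYP-D3(BJ)/def2-SVP with the class's median added, as in eight of ten or more of these steps. This step's own sum, 20.5 kcal/mol, misses its barrier at B3LYP-D3(BJ)/def2-TZVP by 0.1 kcal/mol: within the allowance.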